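`N#Cc1ccc([C:5]#[N+:6][N-:9][CH:8]=[CH2:7])cc1`

In this case the discussion starts from what the drawn reactant carries at its two ends. C5 bears a benzene ring with a cyano group at the para position, and C5 is triply bonded to N6. N6 holds the formal positive charge and is singly bonded to N9, which holds the formal negative charge. N9 in turn carries a vinyl group, with C8 as its inner carbon and C7 as its terminal methylene end. The chain C5, N6, N9, C8, C7 thus runs over five atoms, with a carbon at each terminus.

The reaction as drawn is `N#Cc1ccc([C:5]#[N+:6][N-:9][CH:8]=[CH2:7])cc1>>N#Cc1ccc([C:5]2=[N:6][N:9]=[CH:8][CH2:7]2)cc1`.

The step drawn here, read from left to right, is a 1,5-electrocyclisation of an N-vinyl nitrile imine.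

The drawn product holds a five-membered ring. The new bond that closes it is C5-C7, the one bond that the drawing adds. C8-C7 drops to a single bond, and N9-C8 rises to a double bond. C5-N6 is drawn triple on the left and double on the right. The two formal charges appear on the left side alone. Hydrogen stays where it was: C7 carries two hydrogens on both sides of the arrow, and C8 carries one. The cyano group and the benzene ring are drawn alike on both sides.

Energies and bond orders enter from here on, and what follows is electronic energy at B3LYP-D3(BJ)/def2-SVP in the gas phase wherever nothing else is named, with each barrier counted from the minimum at the reactant end of the path. Likewise, the bond orders are of Wiberg's kind, in the IAO basis. The path has a single stage.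

The atoms to look at along this path are C5 and C7, the two termini of the chain. 26% into the stretch of the path in which the bonds change, the electronic energy at B3LYP-D3(BJ)/def2-SVP in the gas phase stands at 18.0 kcal/mol above the minimum at the reactant end of the path; C5-C7 is 2.47 Å long (bond order 0.26).

Where does the transition state lie? The transition state comes at 32% of the stretch of the path in which the bonds change.

How high is that saddle point? The calculation finds an 18.4 kcal/mol barrier in electronic energy above the minimum at the reactant end of the path at B3LYP-D3(BJ)/def2-SVP in the gas phase. Beside it stands a 13.7 kcal/mol barrier in electronic energy above the minimum at the reactant end of the path at ωB97M-V/def2-TZVP//B3LYP-D3(BJ)/def2-SVP in the gas phase.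

How far has the bond change come at that saddle point? Judged by how far the bond change has come at the transition state, 28% (under 40% early, over 60% late), the transition state is early; the per cent of the stretch says where it lies on the way, which is another measure.

At what point does the new bond between the two termini reach the middle of its change? C5-C7 reaches half of its change at 49% of the stretch of the path in which the bonds change.

The bond to read once again is C5-C7, the one that closes the ring. 50% into the stretch of the path in which the bonds change, the electronic energy at B3LYP-D3(BJ)/def2-SVP in the gas phase stands at 14.7 kcal/mol above the minimum at the reactant end of the path; C5-C7 is 2.21 Å long (bond order 0.56).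

The point at 50% of that stretch is not the path's end: its energy stands 52.5 kcal/mol above the minimum at the product end of the path. The calculation finds a reaction energy in electronic energy between the minima at the two ends of the path at B3LYP-D3(BJ)/def2-SVP in the gas phase that comes to -37.8 kcal/mol. B3LYP-D3(BJ)/def2-SVP puts this step's reaction energy too high: on the same geometries ωB97M-V/def2-TZVP gives -50.6 kcal/mol.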